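`COC(=O)[C@:3]12[C@@H](c3ccoc3)C[C@H:6]([CH:1]=[CH:8]1)[O:4][C:5]2=O`

Look at the drawing with me before anything moves. C3 is a quaternary ring carbon: it carries the methyl ester group, it is bonded to the lactone carbonyl carbon C5, and it is bonded to the alkene carbon C8. Its fourth neighbour is the ring carbon that bears the furan ring. What sits at the other end of the bridge? C6 carries O4 and is bonded to a methylene group and to C1, the partner of C8 in the ring double bond. The bridge itself is C5 with its carbonyl oxygen and O4, so C3 and C6 are tied by a two-atom link.

Here is the step: `COC(=O)[C@:3]12[C@@H](c3ccoc3)C[C@H:6]([CH:1]=[CH:8]1)[O:4][C:5]2=O>>COC(=O)[C:3]1=[CH:8][CH:1]=[CH:6]C[C@@H]1c1ccoc1.O=[C:5]=[O:4]`. The step drawn here, read from left to right, is a retro-Diels-Alder loss of carbon dioxide from the bicyclic adduct of a 2-pyrone and an alkene.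

Which bonds have to go? C3-C5 breaks and C6-O4 breaks, and C5 leaves with its two oxygens as carbon dioxide. What happens to the remaining bonds? In the ring, C3-C8 rises to a double bond, C1-C6 rises to a double bond and C8-C1 drops to a single bond, while O4-C5 rises to a double bond in the departing molecule.

How hard should that be? The forecaster reasoned that the ester group on C3 would stabilise radical-like character building at that carbon. It reasoned that O4 could carry partial negative charge as the C6-O4 bond stretched, which the lactone carbonyl should accept well. The forecaster judged that carbon dioxide would be an exceptionally stable fragment to lose. And the overall energy? The forecaster expected a clearly downhill step towards carbon dioxide and a cyclohexadiene conjugated with the ester on C3. It thought that trading two sigma bonds for two pi bonds would offset part of that gain.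

How high is the climb, then? Barriers are counted from the reactant at its lowest located minimum; unless something else is named they are given in electronic energy, in the gas phase, at ωB97M-V/def2-TZVP//B3LYP-D3(BJ)/def2-SVP. The calculation reaches a barrier of 36.8 kcal/mol in electronic energy above the reactant at its lowest located minimum at ωB97M-V/def2-TZVP//B3LYP-D3(BJ)/def2-SVP in the gas phase. The blind forecast of 30.0 kcal/mol for the barrier in electronic energy above the reactant at its lowest located minimum at ωB97M-V/def2-TZVP//B3LYP-D3(BJ)/def2-SVP in the gas phase lies 6.8 kcal/mol under the calculated value.

Now keep the structures and change the level. On the geometries optimised at B3LYP-D3(BJ)/def2-SVP, the saddle point's and those of the minima on both sides, the barrier in electronic energy above the reactant at its lowest located minimum in the gas phase comes to 29.7 kcal/mol at B3LYP-D3(BJ)/def2-SVP, 29.5 kcal/mol at B3LYP-D3(BJ)/6-31G(d), 34.2 kcal/mol at PBE0-D3(BJ)/def2-TZVP, 35.6 kcal/mol at ωB97X-D/def2-TZVP and 36.8 kcal/mol at ωB97M-V/def2-TZVP. You can take those changes one at a time against the geometry's own level. Going from B3LYP-D3(BJ)/def2-SVP to B3LYP-D3(BJ)/6-31G(d)//B3LYP-D3(BJ)/def2-SVP, in electronic energy in the gas phase, moves the barrier, counted from the reactant at its lowest located minimum, by 0.2 kcal/mol, which counts as about the same. Next, going from B3LYP-D3(BJ)/def2-SVP to PBE0-D3(BJ)/def2-TZVP//B3LYP-D3(BJ)/def2-SVP, in electronic energy in the gas phase, raises the barrier, counted from the reactant at its lowest located minimum, by 4.5 kcal/mol. Then, going from B3LYP-D3(BJ)/def2-SVP to ωB97X-D/def2-TZVP//B3LYP-D3(BJ)/def2-SVP, in electronic energy in the gas phase, raises the barrier, counted from the reactant at its lowest located minimum, by 5.9 kcal/mol.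

What does a surrounding medium do? You have two solvents here, each with two continuum models. For one solvent, going from the gas phase to a conductor-like polarizable continuum model of toluene at B3LYP-D3(BJ)/def2-SVP, in electronic energy, moves the barrier, counted from the reactant at its lowest located minimum, by 0.7 kcal/mol, which counts as about the same. With the second model of that solvent, going from the gas phase to the SMD (solvation model based on density) continuum model of toluene at B3LYP-D3(BJ)/def2-SVP, in electronic energy, moves the barrier, counted from the reactant at its lowest located minimum, by 0.6 kcal/mol, which counts as about the same. Switching solvent, going from the gas phase to a conductor-like polarizable continuum model of acetonitrile at B3LYP-D3(BJ)/def2-SVP, in electronic energy, lowers the barrier, counted from the reactant at its lowest located minimum, by 1.6 kcal/mol. And with its second model, going from the gas phase to the SMD (solvation model based on density) continuum model of acetonitrile at B3LYP-D3(BJ)/def2-SVP, in electronic energy, lowers the barrier, counted from the reactant at its lowest located minimum, by 1.6 kcal/mol.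

Where does the step lead? The path ends at a reaction energy of -9.3 kcal/mol in electronic energy between the minima at the two ends of the path at ωB97M-V/def2-TZVP//B3LYP-D3(BJ)/def2-SVP in the gas phase. The path also shows a reaction energy of -14.0 kcal/mol in electronic energy between the minima at the two ends of the path at B3LYP-D3(BJ)/def2-SVP in the gas phase. The separated molecules have a reaction energy of -8.4 kcal/mol in electronic energy between the separate, relaxed molecules of the two sides at ωB97M-V/def2-TZVP//B3LYP-D3(BJ)/def2-SVP in the gas phase. As for the energy of the whole step, the blind forecast of -18.0 kcal/mol for the reaction energy in electronic energy between the separate, relaxed molecules of the two sides at ωB97M-V/def2-TZVP//B3LYP-D3(BJ)/def2-SVP in the gas phase lies 9.6 kcal/mol under the calculated value.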